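Before any numbers, look at what sits on the reacting atoms. The diazo ketone is `CC(=O)[CH:6]=[N+:9]=[N-:2]`. Its carbon C6 carries an acetyl group and one hydrogen, and the chain runs on through N9 to the bare terminal nitrogen N2. The alkyne is `c1coc([C:3]#[CH:1])c1`. Its inner carbon C3 carries the furan ring, attached through the ring carbon next to the oxygen, and the end carbon C1 carries only its hydrogen.

Each end of the diazo chain has to find one alkyne carbon, and there are two ways of pairing them. One pairing is `CC(=O)[CH:6]=[N+:9]=[N-:2].c1coc([C:3]#[CH:1])c1>>CC(=O)[C@H:6]1[N:9]=[N:2][C:3](c2ccco2)=[CH:1]1`. Here C6-C1 forms and N2-C3 forms, and the furan-bearing carbon ends up on nitrogen. This is the substituted carbon at nitrogen path, and its product is `CC(=O)[C@@H]1C=C(c2ccco2)N=N1`. The other pairing is `CC(=O)[CH:6]=[N+:9]=[N-:2].c1coc([C:3]#[CH:1])c1>>CC(=O)[C@H:6]1[N:9]=[N:2][CH:1]=[C:3]1c1ccco1`. Here C6-C3 forms and N2-C1 forms, and the furan-bearing carbon ends up tied to the acetyl-bearing carbon. This is the substituted carbon at carbon path, and its product is `CC(=O)[C@H:6]1[N:9]=[N:2][CH:1]=[C:3]1c1ccco1`. Both products are five-membered rings built from C6, N9, N2, C1 and C3. In both, C6-N9 drops to a single bond and the triple bond C1-C3 drops to a double bond.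

From the drawings alone, one would expect the two substituents to matter. The forecaster reasoned that the furan ring and the acetyl group would get in each other's way when C3 approaches C6. It reasoned that the other pairing would match each loaded end with a bare partner. The forecaster thought that C6 would act as the nucleophilic end of the dipole even with the acetyl group on it. It reasoned that the furan ring would polarise the triple bond and make C1 the carbon most receptive to C6. It also reasoned that C3 would suit the electrophilic N2. The forecaster expected that the substituted carbon at nitrogen path would have the lower barrier.

Energies are given in electronic energy at ωB97M-V/def2-TZVP//B3LYP-D3(BJ)/def2-SVP in the gas phase and a barrier is counted from the separated molecules, unless something else is named. The blind forecast that the substituted carbon at nitrogen path would have the lower barrier does not hold: the barrier in electronic energy above the separated molecules at ωB97M-V/def2-TZVP//B3LYP-D3(BJ)/def2-SVP in the gas phase on the substituted carbon at nitrogen path, 16.9 kcal/mol, and that on the substituted carbon at carbon path, 17.6 kcal/mol, are about the same.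

Now to the transition states themselves. In both paths the reacting atoms form a ring of five atoms, and both are s-trans: the carbonyl group on C6 has its oxygen on the side of its bond to C6 away from the double bond C6-N9. Take the pairing of C6 with C1. Its saddle point shows lengths of 2.16 Å for C6-C1 and 2.35 Å for N2-C3 at the transition state of the substituted carbon at nitrogen path. Swap the alkyne round, and the saddle point shows lengths of 2.28 Å for C6-C3 and 2.17 Å for N2-C1 at the transition state of the substituted carbon at carbon path.

How far apart do the two barriers stand? The barrier in electronic energy above the separated molecules at ωB97M-V/def2-TZVP//B3LYP-D3(BJ)/def2-SVP in the gas phase of the substituted carbon at carbon path and that of the substituted carbon at nitrogen path lie 0.7 kcal/mol apart, which counts as about the same. The substituted carbon at nitrogen path and the substituted carbon at carbon path lie too close to name a winner.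

Next, the reacting atoms one by one. Bond orders are Wiberg bond orders in the IAO basis and charges are IAO charges, at B3LYP-D3(BJ)/def2-SVP. The transition state is early in both paths. The alkyne carbons are where the two pairings differ. The path that joins C1 to C6 has C1 with a charge of -0.22 e at the transition state of the substituted carbon at nitrogen path and C3 with a charge of -0.09 e. The path that joins C3 to C6 has C1 with a charge of -0.23 e at the transition state of the substituted carbon at carbon path and C3 with a charge of -0.07 e. On the diazo side, the two paths are about the same in the charge on C6 and the charge on N2, all at the transition state.

Now the finished rings. The ring with the furan-bearing carbon on nitrogen comes with a reaction energy of -51.6 kcal/mol in electronic energy between the separate, relaxed molecules of the two sides at ωB97M-V/def2-TZVP//B3LYP-D3(BJ)/def2-SVP in the gas phase on the substituted carbon at nitrogen path. The ring with that carbon joined to C6 comes with a reaction energy of -52.6 kcal/mol in electronic energy between the separate, relaxed molecules of the two sides at ωB97M-V/def2-TZVP//B3LYP-D3(BJ)/def2-SVP in the gas phase on the substituted carbon at carbon path.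

A second pair of barriers sits beside the first: the barrier in electronic energy above the separated molecules at B3LYP-D3(BJ)/def2-SVP in the gas phase on the substituted carbon at nitrogen path, 13.5 kcal/mol, and that on the substituted carbon at carbon path, 13.6 kcal/mol, are about the same.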